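Which groups sit on or next to the reacting atoms in `O=[S@:4]1[CH2:9][C:8](c2ccc(Cl)cc2)=[CH:7][CH2:6][O:3]1>>O=[S:4]=[O:3].Clc1ccc([C:8](=[CH2:9])[CH:7]=[CH2:6])cc1`? The reactant `O=[S@:4]1[CH2:9][C:8](c2ccc(Cl)cc2)=[CH:7][CH2:6][O:3]1` is one six-membered ring, and the ring runs S4, O3, C6, C7, C8, C9 and back to S4. Sulfur is a stereocentre as drawn: S4 carries an oxygen outside the ring by a double bond, and it is bonded to O3 and to C9 within the ring. C8 bears a para-chlorophenyl group and C7 bears one hydrogen, and these two carbons share the only double bond of the ring. C6 and C9 are both methylene groups, each next to that double bond; C6 is attached to oxygen and C9 to sulfur.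

As drawn, from left to right, this step is a retro-hetero-Diels-Alder loss of sulfur dioxide from a sultine to a diene.

Which bonds are lost? Two bonds break, both of them ring bonds to a methylene carbon: C9-S4 breaks and C6-O3 breaks. The ring opens at these two places, and two separate molecules result.

Which bonds take their place? C9-C8 rises to a double bond and C7-C6 rises to a double bond, while C8-C7 drops to a single bond. On the sulfur side, O3-S4 rises to a double bond.

What does each atom bear on the right? In sulfur dioxide `O=[S:4]=[O:3]`, S4 holds just O3 and the oxygen it carried from the start, and it is no longer a stereocentre. In the open-chain diene `[CH2:6]=[CH:7][C:8](=[CH2:9])c1ccc(Cl)cc1`, C9 and C6 are terminal methylene ends. C8 still bears the para-chlorophenyl group, whose ring and chlorine take part in no bond change.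

The geometries come from B3LYP-D3(BJ)/def2-SVP; the barriers, electronic energies in the gas phase, count from the reactant at its lowest located minimum.

21.3 kcal/mol at B3LYP/def2-SVP, 21.0 kcal/mol at B3LYP-D3(BJ)/def2-SVP: this step's barrier moves by -0.3 kcal/mol between the two.

Its class, 105 steps computed alike, has a median of -0.6 kcal/mol for that change, with eight of ten from -2.0 kcal/mol to +0.1 kcal/mol: this step lies inside that span.

What to allow for on a next step of this class computed alike: 1.4 kcal/mol around the barrier at B3LYP/def2-SVP with the class's median added, as in eight of ten or more of these steps.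

This step's own sum, 20.7 kcal/mol, misses its barrier at B3LYP-D3(BJ)/def2-SVP by 0.3 kcal/mol: within the allowance; without the median added the miss is 0.3 kcal/mol; this step is itself among the 105 steps counted.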